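The forecaster could see the structures, the bonds that change and what was asked. It could see no number of the calculation, neither an energy nor a length. The reaction as drawn is `c1c2c(ccc1Cl)c(/[CH:1]=[N:11]/c1ccc(F)cc1)c(Cl)[nH]2.[C@@H]1([C:6](=O)[OH:10])CCC[N:9]1[C:8]1CCOC[CH:7]=1>>C1CC[C@@H]([C:6]([O-:10])=O)/[N+:9]1=[C:8]1/CCOC[C@@H:7]1[C@H:1](c1c([nH]c2c1ccc(Cl)c2)Cl)[NH:11]c1ccc(F)cc1`. What happens here is an addition of a proline enamine to an imine.

Which bonds change in the drawing? C1-C7 forms, N11-H10 forms and H10-O10 breaks. C8-C7 becomes a single bond, N9-C8 rises to a double bond and N11-C1 becomes single. In the substrate, N11 carries a fluorinated phenyl ring and C1 carries an indole ring with two chlorine atoms. In the pyranone proline enamine, H10 sits on O10 of the acid group and N9 belongs to the proline ring. In the product, N9 bears the positive charge and O10 the negative charge.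

How high should the barrier be? The forecaster pictured one cyclic arrangement in which C7 would attack C1 with O10 delivering H10 to N11. It judged that the enamine would be a reasonably strong donor. The forecaster thought the indole ring would donate electron density into C1 and would make it less electrophilic than usual. It expected the halogens to offset this only in part. The forecaster reasoned that charge separation would be costly, and that the proton transfer would neutralise the negative charge developing on N11. The forecaster inferred a barrier from these competing effects.

Where should H10 sit at the transition state? The forecaster reasoned that N11 would become much more basic as C1-C7 closed. It expected H10 to move substantially and to come near the middle of the gap between O10 and N11. The forecaster thought the charge developing on N11 would pull H10 slightly past the midpoint. It guessed that N11-H10 and H10-O10 would be close in length, with H10-O10 slightly the longer.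

Now the climb itself. Both geometries and energies rest on a neural network potential, OrbMol v2. Gas-phase electronic energy is meant, counted from the two partners' complex, unless said otherwise. The step comes out with a 20.6 kcal/mol barrier. The blind guess of 13.0 kcal/mol for the barrier turned out 7.6 kcal/mol too low. For the whole step the calculation finds a reaction energy of 3.2 kcal/mol, from the first minimum to the last. The barrier belongs to one initial conformer.

What does the saddle point look like? GFN2-xTB provided the Wiberg bond orders. The new carbon-carbon contact shows C1-C7 of length 2.27 Å at the saddle and a bond order of 0.29 for C1-C7. The product shows C1-C7 measuring 1.58 Å at the path's end. The neighbouring bonds at the transition state carry a bond order of 1.40 for C8-C7 at the saddle, a bond order of 1.35 for N9-C8 and a bond order of 1.36 for N11-C1. The acid group there has a bond order of 1.42 for O10-C6.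

And the proton? On the nitrogen side the saddle point has a bond order of 0.81 for N11-H10 and an N11-H10 distance of 1.05 Å at the saddle. The guess of 1.23 Å for N11-H10 proved 0.18 Å too long. The product shows N11-H10 at 1.02 Å at the path's product end.

That leaves the oxygen side. The reactant shows an H10-O10 length of 0.98 Å in the path's first minimum. The saddle point has a bond order of 0.09 for H10-O10 at the saddle point and an H10-O10 distance of 1.66 Å at the transition state. The forecast of 1.28 Å for H10-O10 lay 0.38 Å too short. The potential imitates ωB97M-V/def2-TZVPD. A correction fitted to DFT on like steps lowered the energy of the saddle point by three tenths of a kcal/mol.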